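Let us begin with what stays the same in both reactions. You start from the same ring molecule, `Cc1cccc(=O)o1`, with six atoms in the ring, one of them oxygen, and a methyl group on the ring. Its partner is in each case an alkyne with a hydrogen on one end. Here is the reaction, drawn with labels for the trifluoromethyl member: `C[c:5]1oc(=O)[cH:4][cH:2][cH:3]1.FC(F)(F)[C:9]#[CH:6]>>C[C@:5]12OC(=O)[C@H:4]([CH:2]=[CH:3]1)[C:9](C(F)(F)F)=[CH:6]2`. Two bonds form, C4-C9 and C5-C6. C5 is the ring carbon with the methyl group, and C6 is the alkyne carbon with the hydrogen.

What changes? One group, the one on C9: trifluoromethyl in one member, methylthio in the other. Where does it sit? Directly on an atom that gains a bond, and next to C6, the other alkyne carbon. So you have some questions to ask. What happens to the barrier? Is the effect felt at C4-C9, the bond at the group's own carbon, or at C5-C6, across the alkyne? And what charge sits on the two alkyne carbons?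

Take the energies now: barriers are counted from the separated molecules; unless something else is named they are given in electronic energy, in the gas phase, at ωB97M-V/def2-TZVP//B3LYP-D3(BJ)/def2-SVP. The calculation finds that from the trifluoromethyl member to the methylthio member the barrier in electronic energy above the separated molecules at ωB97M-V/def2-TZVP//B3LYP-D3(BJ)/def2-SVP in the gas phase goes up by 1.5 kcal/mol, from 20.6 kcal/mol to 22.1 kcal/mol.

Now look at each transition state. For the bonds and atoms there, by bond order is meant the Wiberg bond order in the IAO basis, by charge the IAO charge, at B3LYP-D3(BJ)/def2-SVP. The transition state is early in both members.

Start at C9, where the group sits. The bond to ask about is C4-C9. How far has it come in each member? The two members are about the same in the share of its change in bond order that C4-C9 has made, the charge on C4 and the charge on C5, all at the transition state. And how do the two new bonds stand against each other in the trifluoromethyl member? C5-C6 and C4-C9 are about equally far along at the transition state of the trifluoromethyl member.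

Now turn to C5-C6, across the alkyne. How far has this bond come in each member? The share of its change in bond order that C5-C6 has made at the transition state of the trifluoromethyl member, 32%, is smaller than that at the transition state of the methylthio member, 39%.

Where does each step end? In both products C9 and C6 are joined by a double bond, with the group still on C9. As computed, the reaction energy in electronic energy between the separate, relaxed molecules of the two sides at ωB97M-V/def2-TZVP//B3LYP-D3(BJ)/def2-SVP in the gas phase for the trifluoromethyl member, -44.4 kcal/mol, is lower than that for the methylthio member, -40.2 kcal/mol.

Back at the transition states, what do you find on the alkyne carbons? Begin with the carbon that bears the group: in the optimised structures, the charge on C9 at the transition state of the methylthio member, -0.19 e, is more negative than that at the transition state of the trifluoromethyl member, -0.10 e. At the carbon with the hydrogen, the charge on C6 at the transition state of the trifluoromethyl member, -0.18 e, is more positive than that at the transition state of the methylthio member, -0.26 e.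

Does the charge on C6 at the transition state go along with the barrier here?

In this pair the lower barrier in electronic energy above the separated molecules at ωB97M-V/def2-TZVP//B3LYP-D3(BJ)/def2-SVP in the gas phase goes with the less negative charge on C6 at the transition state.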